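`C[C:3](=[O:1])[CH:7]=[C:5]=[O:8].FC(F)(F)[C:9]#[CH:6]>>C[c:3]1[o:1][c:9](C(F)(F)F)[cH:6][c:5](=[O:8])[cH:7]1`

`C[C:3](=[O:1])[CH:7]=[C:5]=[O:8].C[Si](C)(C)[C:9]#[CH:6]>>C[Si](C)(C)[c:9]1[o:1][c:3](C)[cH:7][c:5](=[O:8])[cH:6]1`

As drawn, from left to right, either reaction is a [4+2] cycloaddition of an alpha-oxoketene with an alkyne to a 4H-pyran-4-one.

One group on the alkyne separates the two reactions: the trifluoromethyl member carries a trifluoromethyl group on C9, and the trimethylsilyl member carries a trimethylsilyl group there, attached through silicon. The other partner is the same molecule in both, an acetyl group joined through C7 to a ketene. The methyl group and O1 sit on C3, C7 carries a hydrogen, and C5 is the ketene carbon with O8 on it. The alkyne is terminal, with a hydrogen on C6. Reading the drawn reactions from left to right, two bonds form, O1-C9 and C5-C6, and nothing is lost from either molecule. O1-C3 drops to a single bond, C3-C7 rises to a double bond, and C7-C5 drops to a single bond. The C9-C6 triple bond becomes a double bond. The varied group sits directly on C9, an atom that gains a bond. Each product is a six-membered ring of five carbons and one oxygen. In that ring O1 stands between C3, with its methyl group, and C9, with the varied group, and O8 remains a carbonyl oxygen on C5.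

All barriers here are electronic energies in the gas phase; at 1.0 kcal/mol or less a gap counts as too close to call; for either member a barrier is the height above the separated molecules; the energies at both levels rest on the geometries optimised at B3LYP-D3(BJ)/def2-SVP.

The trifluoromethyl member's barrier stands at 14.7 kcal/mol and the trimethylsilyl member's at 11.1 kcal/mol at B3LYP-D3(BJ)/def2-SVP; the gap is 3.6 kcal/mol, and the lower barrier is the trimethylsilyl member's.

The barriers at ωB97M-V/def2-TZVP are 22.7 kcal/mol for the trifluoromethyl member and 20.5 kcal/mol for the trimethylsilyl member; the gap is 2.2 kcal/mol, and the lower barrier is the trimethylsilyl member's.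

Going from B3LYP-D3(BJ)/def2-SVP to ωB97M-V/def2-TZVP, the barrier of the trifluoromethyl member moves by +8.0 kcal/mol, that of the trimethylsilyl member by +9.4 kcal/mol; the gap between the two, counted as the trimethylsilyl member's barrier less the trifluoromethyl member's, changes from -3.6 kcal/mol to -2.2 kcal/mol, by 1.4 kcal/mol.

With 299 pairs of 216 reactions of this class counted, the same change of level moves a barrier by 7.6 kcal/mol in the median and a pair's gap by 0.5 kcal/mol, sizes without sign; eight of ten gaps move by 0.9 kcal/mol or less; counted over the 196 pairs whose gap is called at B3LYP-D3(BJ)/def2-SVP: the same order at ωB97M-V/def2-TZVP in 168, the other order in none, too close to call in 28; this pair is among those counted.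

As for a further pair of this class, the gap at B3LYP-D3(BJ)/def2-SVP stands for the gap at ωB97M-V/def2-TZVP, give or take 0.9 kcal/mol in eight cases of ten; a barrier by itself moves by 7.6 kcal/mol in the median, at least twice as far as a gap (0.5 kcal/mol); what is counted is what the change of level does to a pair's gap, not the error of either level.

This pair's own move of the gap, 1.4 kcal/mol, lies beyond the 0.9 kcal/mol that covers eight cases of ten; the pair's order holds: the trimethylsilyl member has the lower barrier at B3LYP-D3(BJ)/def2-SVP and at ωB97M-V/def2-TZVP.

How often such an estimate holds was counted on some computed cases of the class; for further cases it may hold less often.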